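`O=C(N[C@H]1c2ccccc2C[C@H]1O)[C@H](Cc1cccc(O)c1)[C@@H](C(=O)NO)C1[CH2:2][N:3]([C:1]([C:4](F)(F)F)=[O:5])[CH2:6]1`

Start at the fused end of this drawing, where a benzene ring shares an edge with a second carbon ring that holds a hydroxyl and, on the neighbouring carbon, an amide nitrogen. From that amide's carbonyl the chain reaches a carbon bearing a benzyl group with a hydroxyl at its meta position. The next carbon holds a hydroxamic acid and the azetidine ring, joined through the ring carbon opposite N3. Ring carbons C2 and C6 flank N3, and N3 carries C1, whose oxygen is O5 and whose other neighbour is the trifluoromethyl carbon C4. The moving part is C1-N3. The step is a rotation about the carbon-nitrogen bond in a tertiary amide. Start and end are drawn alike, with the trifluoroacetyl group swung round on the ring. The source of the energies and geometries is OrbMol v2, a neural network potential.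

The forecaster had the drawing, the type of step and a note on the start, and no number. It reasoned that turning C1-N3 cut the donation of the nitrogen lone pair into the carbonyl, and that this loss set the barrier. The trifluoromethyl group, pulling electrons from C1, seemed to tighten the bond and lift the barrier above that of an ordinary acetamide, while the azetidine ring, favouring a pyramidal nitrogen, seemed to ease the twisted form and take some of that back. C2 and C6 looked tied back by the ring, leaving little crowding against O5 or the trifluoromethyl group. The far ring carbon and the peptide-like side chain lay too distant to tell the rotamers apart, so it took start and end as almost equal in energy. In the gas phase nothing around the molecule stabilised the polar planar form, which trimmed the barrier further, and stray contacts with the hydroxyl groups seemed minor. At the saddle it pictured N3 pyramidal, the lone pair decoupled and the axis stretched.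

Now the calculation, with C2, C6, N3 and O5 as the atoms to watch. In the first minimum C6 stands on the side of O5, and in the second minimum C2 does. The dihedral angle O5-C1-N3-C6 reads 51° in the transition structure, against about 5° in the first minimum and about -175° in the second minimum. The torsion angle O5-C1-N3-C2 moves from about 170° through -52° at the saddle point to about -5°.

The scale is gas-phase electronic energy, from the starting minimum, save where noted. The turn takes a climb of 16.7 kcal/mol in electronic energy to the saddle point and carries a barrier of 17.8 kcal/mol in free energy (298 K, one atmosphere, low modes treated after Grimme). The path was traced from a single starting conformer. For the barrier in electronic energy the forecast stood at 16.0 kcal/mol, 0.7 kcal/mol too low. The end minus the start comes to 0.5 kcal/mol in electronic energy, and the two count as level. The free energy of the step at 298 K comes to 0.4 kcal/mol.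

Next come the bonds around C1 and the shape at N3. C1-N3 runs from 1.34 Å in the first minimum to 1.41 Å in the transition state and to 1.34 Å in the second minimum. The guess for the axis at the transition state, 1.44 Å, was 0.03 Å too long. At the saddle point the sum of the three bond angles at N3 comes to about 320°; it is 358° in the first minimum and 359° in the second minimum. At the transition state C6 and C2 straddle the carbonyl plane and lean toward O5. C1-C4 reads 1.54 Å at the saddle point, against 1.55 Å in the first minimum and 1.55 Å in the second minimum. OrbMol v2 approximates ωB97M-V in def2-TZVPD. At the saddle point C1-O5 measures 1.20 Å; it is 1.21 Å in the first minimum and 1.21 Å in the second minimum. Only one of the two paths over the top was calculated.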